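Every bond, both ring systems, the methyl group and the bromine stay in place on both sides of this step. Here is the molecule: `[C:5](=[O:1])([NH:2][c:6]1[n:7][nH]c2ncc(cc12)Br)[c:3]1c(ccc[n:8]1)C` The moving part is C5-N2, the link between the carbonyl carbon and the amide nitrogen. No bond forms or breaks: this is a rotation around the bond from carbon to nitrogen in an N-aryl amide. The pyridine ring hangs on C5 through C3, with N8 in the ring beside C3 and the methyl group on the other neighbour of C3. N2 carries H2 and, through C6, the fused bicycle, with N7 in the ring that holds C6 and the bromine on the other ring. Both energies and geometries were taken from a neural network potential, OrbMol v2.

The forecaster worked from a note on the starting form, the drawing and the kind of step, with no number in hand. It read the start as the ordinary amide arrangement, with H2 reaching toward N8 and holding the pyridine carbonyl nearly flat, and judged that start unusually stable. It pictured the end form losing this hydrogen bond, paying the usual penalty of the less favoured amide form and forcing both rings to twist, which put the end well above the start. A pyridine flip seemed little help, as the methyl group would then crowd the bicycle. For the saddle it saw the nitrogen lone pair leaving the carbonyl and the nitrogen pyramidalising. An aryl amide normally needs somewhat less than a simple amide, but the forecaster argued that here the electron-poor ring competed weakly (true on the carbonyl side, but mistaken on the nitrogen side, where such a ring competes more strongly for the lone pair), the gas phase gave no polar help (a mistaken reason, as polar media usually raise an amide's rotation barrier) and the hydrogen bond was gone on the way up, so it allowed little discount. It also had the axis stretching as the bond lost its double-bond character.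

Now the calculation, starting with the atoms on N2. C6 and H2 trade places: C6 is on the side of O1 before the turn, H2 after the turn. The dihedral angle O1-C5-N2-H2 is about 175° before the turn, 64° at the saddle point and about 10° after the turn. The torsion angle O1-C5-N2-C6 is about 5° before the turn, -62° at the saddle and about 180° after the turn. At the saddle point both groups on N2 lean toward O1, one on each face of the carbonyl plane. Only one of the two ways over the top was computed. The group joined through C3-C5 turns as well, and N2-C6 turns as well on the way. The twist about N2-C6 (zero when flat) goes from about 20° before the turn to about 50° at the saddle point and to about 40° after the turn. The total of the bond angles around N2 moves from 359° through about 335° in the transition state to 359°. Then come the bond distances. At the transition state C5-N2 stands at 1.45 Å; it is 1.36 Å before the turn and 1.37 Å after the turn. The forecast of 1.43 Å for the axis at the saddle point was 0.02 Å too short. C5-O1 passes from 1.22 Å before the turn to 1.20 Å at the saddle and to 1.21 Å after the turn. At the transition state the distance H2···N8 stands at 3.3 Å; it is 2.1 Å before the turn and 3.8 Å after the turn. OrbMol v2 approximates ωB97M-V in def2-TZVPD. That leaves the energy ledger for these notes. Values are gas-phase electronic energy, counted from the starting minimum. The path climbs to a saddle point 21.8 kcal/mol above the start. One initial conformer underlies the barrier. For the barrier the guess stood at 19.0 kcal/mol, 2.8 kcal/mol too low. Counted from the start, the final form is 6.2 kcal/mol higher, which leaves 15.6 kcal/mol for the reverse step. The forecast of 8.0 kcal/mol for end minus start lay 1.8 kcal/mol too high.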